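`CCOC(=O)[C:1]1=[C:2](c2ccccc2)[O:10][C:6](=[O:4])[C:5]1=[O:7]>>CCOC(=O)[C:1]([C:2](c1ccccc1)=[O:10])=[C:5]=[O:7].[C-:6]#[O+:4]`

`c1ccc([C:2]2=[C:1](C3CCC3)[C:5](=[O:7])[C:6](=[O:4])[O:10]2)cc1>>[O+:4]#[C-:6].c1ccc([C:2](=[O:10])[C:1](C2CCC2)=[C:5]=[O:7])cc1`

Taken from left to right as drawn, the one reaction is a loss of carbon monoxide from a furan-2,3-dione to an alpha-oxoketene and so is the other.

Both members start from the same five-membered ring, made up of C1, C2, O10, C6 and C5, with a phenyl group on C2, O4 on C6 and O7 on C5. On the left-hand side of each reaction stands this single ring compound; on the right-hand side stand two separate molecules, an open-chain ketene and carbon monoxide. Two bonds are gone on the right-hand side: O10-C6 and C6-C5. The ring is gone with them, and C6 and O4 make up the carbon monoxide. No pair of atoms is bonded on the right-hand side that is unbonded on the left-hand side. C6-O4 rises to a triple bond. O10-C2 rises to a double bond, and C2 is now a ketone carbon bearing the phenyl group. C5-C1 rises to a double bond, and C1, C5 and O7 make up the ketene unit. C1-C2 drops to a single bond.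

The one group that is changed stands on C1: the ethoxycarbonyl member has an ethoxycarbonyl group there, attached through its carbonyl carbon, and the cyclobutyl member has a cyclobutyl ring, attached through a ring carbon. On the left-hand side this group sits on C1, an atom whose bonds change, next to C2 and C5. On the right-hand side it sits on the same atom, now between the ketone carbon C2 and the ketene carbon C5.

Structures are not part of the comparison: reactants and products are those optimised at B3LYP-D3(BJ)/def2-SVP for both levels; the four reaction energies are electronic energies, computed for the gas phase; both reaction energies are defined alike: the difference between the separate, relaxed molecules of the two sides, with the left-hand side subtracted; two reaction energies within 1.0 kcal/mol of each other are too close to call; otherwise the more negative one is named as the lower.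

For the reaction energy at M06-2X/def2-TZVP the calculation returns 12.5 kcal/mol for the ethoxycarbonyl member and 16.0 kcal/mol for the cyclobutyl member; the ethoxycarbonyl member's reaction energy is the lower of the two, by 3.5 kcal/mol.

At ωB97M-V/def2-TZVP the ethoxycarbonyl member shows a reaction energy of 12.2 kcal/mol, the cyclobutyl member one of 15.9 kcal/mol, so that the ethoxycarbonyl member lies 3.7 kcal/mol lower.

The difference, the cyclobutyl member's reaction energy less the ethoxycarbonyl member's, is what a formal exchange would cost or give: the cyclobutyl member's reaction forwards together with the ethoxycarbonyl member's backwards.

From M06-2X/def2-TZVP to ωB97M-V/def2-TZVP, -0.3 kcal/mol is the shift of the ethoxycarbonyl member's reaction energy and -0.1 kcal/mol that of the cyclobutyl member's; with its sign, the difference is +3.5 kcal/mol before and +3.7 kcal/mol after the change, 0.2 kcal/mol apart.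

From 238 reactions of this class 345 pairs were formed and counted: the median shift of a reaction energy is 0.6 kcal/mol in size, the median change of a difference 0.2 kcal/mol; eight in ten differences change by 0.7 kcal/mol or less; of 197 pairs with a lower member at M06-2X/def2-TZVP, that member is still the lower at ωB97M-V/def2-TZVP in 184, the other one in none, and the call is too close in 13; this pair was itself counted.

On a further pair from this class, estimate the difference at ωB97M-V/def2-TZVP by the one at M06-2X/def2-TZVP; eight times out of ten the two lie within 0.7 kcal/mol; in 184 of the 197 ranked pairs the lower member stays the same; for a single reaction energy the median shift is 0.6 kcal/mol, two times the difference's 0.2 kcal/mol or more; agreement between the two settings is counted; the accuracy of either level is a separate matter.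

Held against that rule, this pair's difference changes by 0.2 kcal/mol, within the rule's 0.7 kcal/mol; the ranking is the same both times: the ethoxycarbonyl member lies lower at M06-2X/def2-TZVP and at ωB97M-V/def2-TZVP.

How often such an estimate holds was counted on some computed cases of the class; for further cases it may hold less often.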